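In `COC[N:9]=[N+:6]=[N-:7].COC[CH:8]=[C:2](C)C>>COC[N:9]1[N:6]=[N:7][C@H:8](COC)[C:2]1(C)C`, two new bonds have to be made, N9-C2 and N7-C8. No bond is drawn as breaking: C2-C8 drops to a single bond, and N9-N6 drops to a single bond. The ring drawn in the product holds five atoms: N9, N6, N7, C8 and C2. C2 carries two methyl groups, while C8 and N9 each carry a methoxymethyl group. The step drawn here, read from left to right, is a 1,3-dipolar cycloaddition of an azide to an alkene.

What does it cost to reach the saddle point between these two ends? Before that question can have an answer, three things have to be fixed: which kind of energy, counted from where, and by which method. The setting, unless another is named: electronic energy, ωB97M-V/def2-TZVP//B3LYP-D3(BJ)/def2-SVP, the gas phase, with a barrier measured from the separated molecules. In that setting the two molecules face a barrier that comes to 19.9 kcal/mol in electronic energy above the separated molecules at ωB97M-V/def2-TZVP//B3LYP-D3(BJ)/def2-SVP in the gas phase.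

Is that the barrier, though? What happens once the vibrations are counted? Zero-point energy comes in next, with a barrier that comes to 20.8 kcal/mol in electronic energy with zero-point energy above the separated molecules at ωB97M-V/def2-TZVP//B3LYP-D3(BJ)/def2-SVP in the gas phase. Going from electronic energy to electronic energy with zero-point energy at B3LYP-D3(BJ)/def2-SVP in the gas phase moves the barrier, counted from the separated molecules, by 0.9 kcal/mol: the two values count as about the same. And where does enthalpy stand? The step has a barrier that comes to 20.2 kcal/mol in enthalpy above the separated molecules at ωB97M-V/def2-TZVP//B3LYP-D3(BJ)/def2-SVP in the gas phase. Going from electronic energy to enthalpy at B3LYP-D3(BJ)/def2-SVP in the gas phase moves the barrier, counted from the separated molecules, by 0.3 kcal/mol: the two values count as about the same.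

Free energy needs two further choices before anyone can quote it: the treatment of low modes and the standard state. The plain form gives a barrier that comes to 34.2 kcal/mol in free energy (harmonic, 1 atm) above the separated molecules at ωB97M-V/def2-TZVP//B3LYP-D3(BJ)/def2-SVP in the gas phase. Going from electronic energy to free energy (harmonic, 1 atm) at B3LYP-D3(BJ)/def2-SVP in the gas phase raises the barrier, counted from the separated molecules, by 14.3 kcal/mol. The treatment of low modes after Grimme gives each vibration an entropy between that of a harmonic oscillator and that of a free rotor, closer to the rotor the softer the vibration, while zero-point energy and enthalpy stay harmonic. With that treatment the step has a barrier that comes to 34.7 kcal/mol in free energy (low modes after Grimme, 1 atm) above the separated molecules at ωB97M-V/def2-TZVP//B3LYP-D3(BJ)/def2-SVP in the gas phase. Going from electronic energy to free energy (low modes after Grimme, 1 atm) at B3LYP-D3(BJ)/def2-SVP in the gas phase raises the barrier, counted from the separated molecules, by 14.8 kcal/mol.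

What does the standard state do to the figure? Changing it yields a barrier that comes to 32.3 kcal/mol in free energy (harmonic, 1 M) above the separated molecules at ωB97M-V/def2-TZVP//B3LYP-D3(BJ)/def2-SVP in the gas phase. Going from electronic energy to free energy (harmonic, 1 M) at B3LYP-D3(BJ)/def2-SVP in the gas phase raises the barrier, counted from the separated molecules, by 12.4 kcal/mol. With both choices made, the step has a barrier that comes to 32.8 kcal/mol in free energy (low modes after Grimme, 1 M) above the separated molecules at ωB97M-V/def2-TZVP//B3LYP-D3(BJ)/def2-SVP in the gas phase. Going from electronic energy to free energy (low modes after Grimme, 1 M) at B3LYP-D3(BJ)/def2-SVP in the gas phase raises the barrier, counted from the separated molecules, by 12.9 kcal/mol.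

All of this rests on one set of geometries. What do other methods make of those same structures? With the saddle point and the minima on both sides kept as optimised at B3LYP-D3(BJ)/def2-SVP, the barrier in electronic energy above the separated molecules in the gas phase comes to 13.0 kcal/mol at B3LYP-D3(BJ)/def2-SVP, 12.6 kcal/mol at B3LYP-D3(BJ)/6-31G(d), 18.2 kcal/mol at B3LYP-D3(BJ)/def2-TZVP, 22.0 kcal/mol at ωB97X-D/def2-TZVP and 19.9 kcal/mol at ωB97M-V/def2-TZVP. Taken one at a time, in electronic energy in the gas phase, the change from B3LYP-D3(BJ)/def2-SVP to B3LYP-D3(BJ)/6-31G(d)//B3LYP-D3(BJ)/def2-SVP moves the barrier, counted from the separated molecules, by 0.4 kcal/mol: the two values count as about the same. Next, in electronic energy in the gas phase, the change from B3LYP-D3(BJ)/def2-SVP to B3LYP-D3(BJ)/def2-TZVP//B3LYP-D3(BJ)/def2-SVP raises the barrier, counted from the separated molecules, by 5.2 kcal/mol. Finally, in electronic energy in the gas phase, the change from B3LYP-D3(BJ)/def2-SVP to ωB97X-D/def2-TZVP//B3LYP-D3(BJ)/def2-SVP raises the barrier, counted from the separated molecules, by 9.0 kcal/mol.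

Where does the step lead? The step shows a reaction energy that comes to -26.8 kcal/mol in electronic energy between the minima at the two ends of the path at ωB97M-V/def2-TZVP//B3LYP-D3(BJ)/def2-SVP in the gas phase. The same path shows a reaction energy that comes to -20.8 kcal/mol in electronic energy between the minima at the two ends of the path at B3LYP-D3(BJ)/def2-SVP in the gas phase.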